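Which bonds have to be made and broken in `CCOc1cc(C)[n:4][c:6]([N:5]=[N+:8]=[N-:2])c1>>CCOc1cc(C)[n:4]2[c:6](c1)[n:5][n:8][n:2]2`? One new bond is drawn, N4-N2, from the ring nitrogen N4 to the end nitrogen N2 of the azide group on C6. No bond is drawn as broken. The chain of N5, N8 and N2 stays in one piece, attached to C6 through N5. The ethoxy group and the methyl group keep their places on the ring. The reactant as drawn has a formal plus charge on N8 and a formal minus charge on N2, and the product as drawn has no formal charges. The product holds a five-membered ring that shares an edge with the six-membered ring of the reactant.

As drawn, from left to right, this step is an azide-tetrazole ring closure.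

Where do the structures for the energies come from? The saddle point and the minima on both sides were optimised at B3LYP-D3(BJ)/def2-SVP in gas phase, and each other level named below is a single point on those structures.

Two questions stand open. How high is the barrier, and how much does its number differ from one level to the next?

Here the level is B3LYP-D3(BJ)/def2-SVP in the gas phase, energies are told in electronic energy and a barrier is measured from the minimum at the reactant end of the path, save where something else is named. The path from the azide to the fused ring has a barrier of 19.2 kcal/mol at B3LYP-D3(BJ)/def2-SVP in the gas phase, in electronic energy, above the minimum at the reactant end of the path. Beside it stands a reaction energy of -0.5 kcal/mol at B3LYP-D3(BJ)/def2-SVP in the gas phase, in electronic energy, between the minima at the two ends of the path.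

What does B3LYP/6-31G(d) give on these structures? The calculation has a barrier of 17.4 kcal/mol at B3LYP/6-31G(d)//B3LYP-D3(BJ)/def2-SVP in the gas phase, in electronic energy, above the minimum at the reactant end of the path. With it comes a reaction energy of -2.6 kcal/mol at B3LYP/6-31G(d)//B3LYP-D3(BJ)/def2-SVP in the gas phase, in electronic energy, between the minima at the two ends of the path. With B3LYP-D3(BJ)/def2-SVP as the reference, B3LYP/6-31G(d)//B3LYP-D3(BJ)/def2-SVP gives a barrier, counted from the minimum at the reactant end of the path, that is 1.8 kcal/mol lower, in electronic energy in the gas phase.

The next name on the list is B3LYP-D3(BJ)/6-31G(d). What does the saddle point come to there? This single point yields a barrier of 16.6 kcal/mol at B3LYP-D3(BJ)/6-31G(d)//B3LYP-D3(BJ)/def2-SVP in the gas phase, in electronic energy, above the minimum at the reactant end of the path. For the same pair of structures there is also a reaction energy of -3.7 kcal/mol at B3LYP-D3(BJ)/6-31G(d)//B3LYP-D3(BJ)/def2-SVP in the gas phase, in electronic energy, between the minima at the two ends of the path. With B3LYP-D3(BJ)/def2-SVP as the reference, B3LYP-D3(BJ)/6-31G(d)//B3LYP-D3(BJ)/def2-SVP gives a barrier, counted from the minimum at the reactant end of the path, that is 2.6 kcal/mol lower, in electronic energy in the gas phase.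

Now the basis set changes. What does B3LYP-D3(BJ)/def2-TZVP give? The answer is a barrier of 19.3 kcal/mol at B3LYP-D3(BJ)/def2-TZVP//B3LYP-D3(BJ)/def2-SVP in the gas phase, in electronic energy, above the minimum at the reactant end of the path. Its companion is a reaction energy of 0.0 kcal/mol at B3LYP-D3(BJ)/def2-TZVP//B3LYP-D3(BJ)/def2-SVP in the gas phase, in electronic energy, between the minima at the two ends of the path. With B3LYP-D3(BJ)/def2-SVP as the reference, B3LYP-D3(BJ)/def2-TZVP//B3LYP-D3(BJ)/def2-SVP moves the barrier, counted from the minimum at the reactant end of the path, by no more than 0.1 kcal/mol, in electronic energy in the gas phase: the two values count as about the same.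

Two levels remain, and both change the functional. What does ωB97X-D/def2-SVP give for this saddle point? The calculation arrives at a barrier of 20.6 kcal/mol at ωB97X-D/def2-SVP//B3LYP-D3(BJ)/def2-SVP in the gas phase, in electronic energy, above the minimum at the reactant end of the path. Alongside stands a reaction energy of -4.6 kcal/mol at ωB97X-D/def2-SVP//B3LYP-D3(BJ)/def2-SVP in the gas phase, in electronic energy, between the minima at the two ends of the path. With B3LYP-D3(BJ)/def2-SVP as the reference, ωB97X-D/def2-SVP//B3LYP-D3(BJ)/def2-SVP gives a barrier, counted from the minimum at the reactant end of the path, that is 1.4 kcal/mol higher, in electronic energy in the gas phase.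

And the last one, ωB97X-D/def2-TZVP? Here the step has a barrier of 20.7 kcal/mol at ωB97X-D/def2-TZVP//B3LYP-D3(BJ)/def2-SVP in the gas phase, in electronic energy, above the minimum at the reactant end of the path. Its partner number is a reaction energy of -4.4 kcal/mol at ωB97X-D/def2-TZVP//B3LYP-D3(BJ)/def2-SVP in the gas phase, in electronic energy, between the minima at the two ends of the path. With B3LYP-D3(BJ)/def2-SVP as the reference, ωB97X-D/def2-TZVP//B3LYP-D3(BJ)/def2-SVP gives a barrier, counted from the minimum at the reactant end of the path, that is 1.5 kcal/mol higher, in electronic energy in the gas phase.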